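Notes to self on `[CH:7]#[N+:2][NH-:6].C/[CH:1]=[CH:5]\CO>>C[C@H:1]1[CH:7]=[N:2][NH:6][C@H:5]1CO`. Start with what sits where. In `[CH:7]#[N+:2][NH-:6]` the reacting ends are C7, a carbon that carries one hydrogen, and N6, a nitrogen with one hydrogen and the formal negative charge; N2 between them has the formal positive charge. In `C/[CH:1]=[CH:5]\CO` the double bond C1-C5 has a methyl group on C1 and a hydroxymethyl group on C5, both on the same side of the double bond. To reach `C[C@H:1]1[CH:7]=[N:2][NH:6][C@H:5]1CO`, C7-C1 forms and N6-C5 forms, C1-C5 drops to a single bond, C7-N2 drops from a triple to a double bond, and the reacting atoms make a ring of five atoms at the transition state. The product ring is five-membered too, with the methyl and hydroxymethyl groups on neighbouring ring carbons.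

Now what one would expect from the drawings alone. The forecaster reasoned that the dipole, having no stabilising groups on either end, should be reactive and high in energy. It reasoned that the methyl and hydroxymethyl groups should change the electronic situation only weakly, but that two substituents on the alkene would slow the approach somewhat. The forecaster expected the barrier to lie a bit above that of the same dipole with a simple terminal alkene. For the reaction energy, the forecaster argued that trading a high-energy dipole and a pi bond for two sigma bonds in a five-membered ring should release a great deal of energy, and that the alkyl groups would reduce this only slightly.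

Convention before any energy: unless something else is named, an energy here is an electronic energy at ωB97M-V/def2-TZVP on geometries from B3LYP-D3(BJ)/def2-SVP in the gas phase, and a barrier is counted from the separated molecules. For the height of this saddle point the calculation finds a 5.2 kcal/mol barrier in electronic energy above the separated molecules at ωB97M-V/def2-TZVP//B3LYP-D3(BJ)/def2-SVP in the gas phase. The blind forecast of 13.0 kcal/mol for the barrier in electronic energy above the separated molecules at ωB97M-V/def2-TZVP//B3LYP-D3(BJ)/def2-SVP in the gas phase came out 7.8 kcal/mol too high. The product side comes out with a -71.0 kcal/mol reaction energy in electronic energy between the separate, relaxed molecules of the two sides at ωB97M-V/def2-TZVP//B3LYP-D3(BJ)/def2-SVP in the gas phase. On the energy of reaction: the blind forecast of -52.0 kcal/mol for the reaction energy in electronic energy between the separate, relaxed molecules of the two sides at ωB97M-V/def2-TZVP//B3LYP-D3(BJ)/def2-SVP in the gas phase came out 19.0 kcal/mol too high.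

Same saddle point, other numbers. Side by side: keeping the structures of the saddle point and of the minima on both sides as B3LYP-D3(BJ)/def2-SVP gave them, the barrier in electronic energy above the separated molecules in the gas phase is 1.0 kcal/mol at B3LYP-D3(BJ)/def2-SVP, -0.5 kcal/mol at B3LYP-D3(BJ)/6-31G(d), 4.0 kcal/mol at ωB97X-D/def2-SVP and 5.2 kcal/mol at ωB97M-V/def2-TZVP. Against the geometry's own level, in electronic energy in the gas phase, the change from B3LYP-D3(BJ)/def2-SVP to B3LYP-D3(BJ)/6-31G(d)//B3LYP-D3(BJ)/def2-SVP lowers the barrier, counted from the separated molecules, by 1.5 kcal/mol. With the other functional, in electronic energy in the gas phase, the change from B3LYP-D3(BJ)/def2-SVP to ωB97X-D/def2-SVP//B3LYP-D3(BJ)/def2-SVP raises the barrier, counted from the separated molecules, by 3.0 kcal/mol.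

Last, the media. For acetonitrile, going from the gas phase to a conductor-like polarizable continuum model of acetonitrile at B3LYP-D3(BJ)/def2-SVP, in electronic energy, raises the barrier, counted from the separated molecules, by 2.6 kcal/mol. With the second acetonitrile model, going from the gas phase to the SMD (solvation model based on density) continuum model of acetonitrile at B3LYP-D3(BJ)/def2-SVP, in electronic energy, raises the barrier, counted from the separated molecules, by 1.7 kcal/mol. For toluene, going from the gas phase to a conductor-like polarizable continuum model of toluene at B3LYP-D3(BJ)/def2-SVP, in electronic energy, raises the barrier, counted from the separated molecules, by 1.5 kcal/mol. Finally, going from the gas phase to the SMD (solvation model based on density) continuum model of toluene at B3LYP-D3(BJ)/def2-SVP, in electronic energy, moves the barrier, counted from the separated molecules, by 0.4 kcal/mol, which counts as about the same.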